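How high is the barrier when this hydride crosses to the ketone? I turn to the drawing.

`CC(=O)OC[C:2](CCl)=[O:1].[MnH:6]<-1<-2(<-[C-]#[O+])(<-[P:7](C)(C)CC[NH:8]1CC[P:4]2(C)C)<-[C-]#[O+]>>CC(=O)OC[C@@H:2](CCl)[O-:1].[Mn+:6]<-1<-2(<-[C-]#[O+])(<-[P:4](C)(C)CC[NH:8]2CC[P:7]1(C)C)<-[C-]#[O+]`

In kind, the step is a hydride transfer from manganese to a carbonyl carbon, which gives an ion pair. As the drawing has it, C2-H6 forms, and Mn6-H6 breaks. At the start Mn6 bears two carbon monoxide ligands and an amine pincer with two dimethylphosphino arms. I see H6 on Mn6 and H8 on N8. O1 is the ketone oxygen. Its carbon, C2, carries a chloromethyl group and an acetoxymethyl group. At the start the two drawn molecules lie together as one complex. The neural network potential OrbMol v2 gave energies and structures. The complex was treated as a singlet at all three points.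

The forecaster was given the drawing, the kind of step, the method and a note on the starting form, but no number. The forecaster judged the complex electron-rich and its hydride fairly nucleophilic, with the carbon monoxide ligands tempering that somewhat. It reasoned that the chloromethyl and acetoxymethyl groups made the ketone unusually electrophilic and stabilised the developing alkoxide on O1 by induction. It expected H8 to stay on N8 and to hold O1 as a hydrogen-bond donor, tightening as charge built. It judged the vacant metal site and the charge separation costly, but reasoned that the strong hydrogen bond paid back most of that cost. It reasoned that an ion pair only slightly uphill and an activated ketone left a moderate barrier. It expected a somewhat late saddle point, with the charge not yet stabilised there. It also judged that the hydride needed little stretching of its metal bond once the carbon was near.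

I take the geometry first. At the transition state C2-H6 stands at 1.70 Å. Mn6-H6 is 1.71 Å at the transition state. For C2-H6 at the transition state the guess came to 1.55 Å, 0.15 Å too short. On Mn6-H6 in the transition state the forecaster gave 1.75 Å, which is 0.04 Å too long. I check the amine proton. At the transition state N8-H8 is 1.03 Å. O1···H8 is 1.82 Å in the transition structure. I check the ketone. O1-C2 is 1.24 Å in the transition structure. I check the pincer. Mn6-N8 stands at 2.14 Å in the transition state. At the transition state Mn6-P7 reads 2.26 Å, and at the saddle point Mn6-P4 comes to 2.26 Å.

Now the end of the step. The step ends at an ion pair, in which O1 is held by H8 on N8. At the end H6 still bridges to Mn6, though no bond is drawn. No bond lengths are given for the start and the end, as too few were checked.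

Then the energies. OrbMol v2 was fitted to ωB97M-V/def2-TZVPD, and a small network trained at that level on similar steps corrected its electronic energies. Electronic energies include no zero-point energy, and a hydrogen moves in this step. Gas-phase electronic energy is meant, counted from the starting form. I read off a 3.0 kcal/mol barrier. A single conformer and arrangement of the partners was followed, and a lower one is not ruled out. For the barrier the forecast came to 10.0 kcal/mol, 7.0 kcal/mol too high. The second minimum sits 3.2 kcal/mol below the first. That gives 6.2 kcal/mol for the reverse step. For end minus start the forecast stood at 3.0 kcal/mol, 6.2 kcal/mol too high. The remaining steps of the cycle were left out.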